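`FC(F)(F)OC[C:5]1([Cl:3])[N:9]=[N:8]1>>FC(F)(F)OC[C:5][Cl:3].[N:9]#[N:8]` and `CC(C)CC[C:5]1([Cl:3])[N:9]=[N:8]1>>CC(C)CC[C:5][Cl:3].[N:9]#[N:8]`.

One class holds both reactions shown: taken from left to right as drawn, either one is a loss of dinitrogen from a diazirine to a carbene.

The single change between the two structures is one group: the trifluoromethoxy member carries a trifluoromethoxy group where the isobutyl member carries an isobutyl group. In each member the left-hand side is one neutral molecule with a three-membered diazirine ring. Its ring atoms are C5, N8 and N9, with a double bond between N8 and N9, and C5 bears the chlorine atom Cl3 and a methylene carbon outside the ring. The right-hand side of each member is two separate molecules: dinitrogen, made up of N8 and N9, and a carbene whose divalent carbon is C5, bonded to Cl3 and to that methylene carbon. The bond changes are the same in both members. C5-N9 breaks and C5-N8 breaks, so the ring is gone and C5 has no bond to nitrogen. N9-N8 rises to a triple bond. The changed group stands on none of the atoms whose bonds change. On the left-hand and the right-hand side alike it is attached to the methylene carbon bonded to C5, one carbon atom away from C5.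

A difference of 1.0 kcal/mol or less is too close to call; above that, the lower reaction energy is the more negative or less positive one; a reaction energy is, for both members, the difference between the separate, relaxed molecules of the two sides, left-hand side subtracted from right-hand side; neither the kind of energy nor the medium changes: each number is an electronic reaction energy in the gas phase; the same structures, those optimised at B3LYP-D3(BJ)/def2-SVP, are used at both levels.

The reaction energies at B3LYP/def2-SVP are 8.8 kcal/mol (the trifluoromethoxy member) and 12.3 kcal/mol (the isobutyl member); the trifluoromethoxy member's reaction energy is the lower of the two, by 3.5 kcal/mol.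

For the reaction energy at B3LYP-D3(BJ)/def2-SVP the calculation returns 11.7 kcal/mol for the trifluoromethoxy member and 15.6 kcal/mol for the isobutyl member; the two differ by 3.9 kcal/mol, with the trifluoromethoxy member the lower.

The difference, the isobutyl member's reaction energy less the trifluoromethoxy member's, is what a formal exchange would cost or give: the isobutyl member's reaction forwards together with the trifluoromethoxy member's backwards.

On going from B3LYP/def2-SVP to B3LYP-D3(BJ)/def2-SVP the reaction energy of the trifluoromethoxy member shifts by +2.9 kcal/mol, the one of the isobutyl member by +3.3 kcal/mol; that takes the difference from +3.5 kcal/mol to +3.9 kcal/mol: a change of 0.4 kcal/mol.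

For this class the count runs over 102 pairs, which draw on 78 reactions: the median sizes are 2.9 kcal/mol for the shift of a reaction energy and 0.4 kcal/mol for the change of a difference; in eight pairs out of ten the change stays at 1.3 kcal/mol or less; of 71 pairs with a lower member at B3LYP/def2-SVP, that member is still the lower at B3LYP-D3(BJ)/def2-SVP in 55, the other one in 1, and the call is too close in 15; this pair is one of the pairs counted for the class.

If a pair is a new one of this class, take the difference at B3LYP-D3(BJ)/def2-SVP to be its value at B3LYP/def2-SVP: within 1.3 kcal/mol of that value eight times out of ten; of the 71 ranked pairs the ranking survives in 55; one reaction energy alone shifts by 2.9 kcal/mol in the median, at least double the 0.4 kcal/mol of a difference; the accuracy of either level is not what these counts test.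

Carried over unchanged, this pair's difference would be off by 0.4 kcal/mol, within the 1.3 kcal/mol allowed; the ranking is the same both times: the trifluoromethoxy member lies lower at B3LYP/def2-SVP and at B3LYP-D3(BJ)/def2-SVP.

How often such an estimate holds was counted on some computed cases of the class; for further cases it may hold less often.

B3LYP-D3(BJ)/def2-SVP puts the reaction energies too high: on the same geometries ωB97M-V/def2-TZVP gives +5.5 kcal/mol for the trifluoromethoxy member and +9.8 kcal/mol for the isobutyl member.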